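`c1coc([C:2](c2ncco2)=[CH:7][CH2:9][N:5]=[N+:8]=[N-:4])n1`

What does exchanging the two cyano groups on C2 for two oxazol-2-yl groups do to the barrier and to the transition state of this azide shift?

What stays the same in both reactions is the reacting chain, drawn in `c1coc([C:2](c2ncco2)=[CH:7][CH2:9][N:5]=[N+:8]=[N-:4])n1>>c1coc([C:2](c2ncco2)([N:4]=[N+:8]=[N-:5])[CH:7]=[CH2:9])n1` and in `N#C[C:2](C#N)=[CH:7][CH2:9][N:5]=[N+:8]=[N-:4]>>N#C[C:2](C#N)([CH:7]=[CH2:9])[N:4]=[N+:8]=[N-:5]`. C2 carries the two varied groups and is double-bonded to C7, C7 is joined to C9, and C9 holds the three nitrogens in the order N5, N8, N4. In both reactions N4-C2 forms and N5-C9 breaks in the same step. C9-C7 rises to a double bond and C7-C2 drops to a single bond. The nitrogen chain stays in one piece and ends up on C2 through N4, and C9 becomes a methylene end.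

The one change sits directly on C2, an atom that gains a bond. The far end of the chain, C9, carries the same hydrogens in both members.

Three questions are open. How high is the barrier in each member? How do the forming and breaking bonds stand at the transition state? Where does the step end?

For the energies, barriers are counted from the reactant at its lowest located minimum; unless something else is named they are given in electronic energy, in the gas phase, at ωB97M-V/def2-TZVP//B3LYP-D3(BJ)/def2-SVP. In the calculation, going from the cyano member to the oxazol-2-yl member lowers the barrier in electronic energy above the reactant at its lowest located minimum at ωB97M-V/def2-TZVP//B3LYP-D3(BJ)/def2-SVP in the gas phase by 3.2 kcal/mol, from 35.2 kcal/mol to 32.0 kcal/mol.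

The varied groups stand on C2. The bond to look at is therefore the one that forms there, N4-C2. How long is it at the saddle point? In the optimised structures, N4-C2 at the transition state of the cyano member, 2.08 Å, is shorter than that bond at the transition state of the oxazol-2-yl member, 2.16 Å. And what of the breaking bond at the other end of the chain, N5-C9? N5-C9 at the transition state of the cyano member, 2.29 Å, is shorter than that bond at the transition state of the oxazol-2-yl member, 2.40 Å.

Lengths are one measure of progress and bond orders are another, and the bond orders are of Wiberg's kind, in the IAO basis, at B3LYP-D3(BJ)/def2-SVP. How far have the forming bond and the breaking bond come between them? The mean share of their change in bond order that the two forming and breaking bonds have made at the transition state of the cyano member, 57%, and that at the transition state of the oxazol-2-yl member, 56%, are about the same. How evenly do they change? The synchronicity at the transition state of the oxazol-2-yl member, 0.60, is smaller than that at the transition state of the cyano member, 0.70. In the oxazol-2-yl member, which of the two has come further? At the transition state of the oxazol-2-yl member, N4-C2 is less advanced than N5-C9. Where on the path does the saddle point stand? The transition state is central in both members.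

Both reactions end with the nitrogen chain on C2, in `C=CC(N=[N+]=[N-])(c1ncco1)c1ncco1` and in `C=CC(C#N)(C#N)N=[N+]=[N-]`. How do the two ends compare with their starting molecules? The reaction energy in electronic energy between the separate, relaxed molecules of the two sides at ωB97M-V/def2-TZVP//B3LYP-D3(BJ)/def2-SVP in the gas phase for the cyano member, 11.2 kcal/mol, is higher than that for the oxazol-2-yl member, 6.8 kcal/mol.

Which distance at the transition state goes along with the barrier in this pair?

In this pair the lower barrier in electronic energy above the reactant at its lowest located minimum at ωB97M-V/def2-TZVP//B3LYP-D3(BJ)/def2-SVP in the gas phase goes with the longer N5-C9 distance at the transition state.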